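Start with the drawing, the way you would plan the reaction on a bench sheet. The hydrogen member is `[CH2:8]=[N+:9]=[N-:4].CN(C)C(=O)C[C:1]#[CH:2]>>CN(C)C(=O)C[C:1]1=[CH:2][CH2:8][N:9]=[N:4]1`, and the ethyl member uses the diazo partner `CC[CH:8]=[N+:9]=[N-:4]` in place of the parent. The alkyne `[CH:2]#[C:1]CC(=O)N(C)C` is the same in both. Its C2 carries a hydrogen, and its C1 carries a methylene group that leads on to a dimethylamide group. Two bonds form: C8-C2 and N4-C1. The product carries a five-membered ring. The one change sits right on C8, an atom that takes on a new bond: C8 has two hydrogens in one member, and a hydrogen and an ethyl group in the other.

From these structures, the forecaster reasoned that the alkyne was almost unactivated, with the methylene spacer insulating the amide from the triple bond. The forecaster reasoned that the filled orbital of the diazo partner and the empty orbital of the alkyne would govern the reaction. An alkyl group on C8 should push that filled orbital up and strengthen the interaction. The forecaster expected some cost as the ethyl group twisted out of the forming ring. It judged that cost slight, since C2 carried only a hydrogen. The forecaster concluded that the ethyl member would have the lower barrier, and it guessed a size for the gap.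

What follows is electronic energy at ωB97M-V/def2-TZVP on geometries from B3LYP-D3(BJ)/def2-SVP in the gas phase, with each barrier counted from the separated molecules, wherever nothing else is named. The blind forecast that the ethyl member would have the lower barrier holds: the barrier in electronic energy above the separated molecules at ωB97M-V/def2-TZVP//B3LYP-D3(BJ)/def2-SVP in the gas phase for the hydrogen member, 16.3 kcal/mol, is higher than that for the ethyl member, 13.8 kcal/mol. On the size of the difference, the blind forecast of 1.5 kcal/mol for the gap by which the ethyl member would lie below the other, both barriers taken in electronic energy above the separated molecules at ωB97M-V/def2-TZVP//B3LYP-D3(BJ)/def2-SVP in the gas phase, came out 1.0 kcal/mol too small, which counts as a hit. Read from one member to the other, the barrier in electronic energy above the separated molecules at ωB97M-V/def2-TZVP//B3LYP-D3(BJ)/def2-SVP in the gas phase of the ethyl member lies 2.5 kcal/mol below that of the hydrogen member.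

Now to the transition state of each member, where the reacting atoms form a ring of five. The bond orders are of Wiberg's kind, in the IAO basis, at B3LYP-D3(BJ)/def2-SVP. The bond to look at is C8-C2, at the carbon with the change, and then N4-C1. The two members are about the same in the C8-C2 distance, the N4-C1 distance, the share of its change in bond order that C8-C2 has made and the share of its change in bond order that N4-C1 has made, all at the transition state. As for the position along the path, the transition state is early in both members. Where the step ends, with the ring closed, the reaction energy in electronic energy between the separate, relaxed molecules of the two sides at ωB97M-V/def2-TZVP//B3LYP-D3(BJ)/def2-SVP in the gas phase for the ethyl member, -60.5 kcal/mol, is lower than that for the hydrogen member, -58.6 kcal/mol. As a last look at the two barriers, the barrier in electronic energy above the separated molecules at B3LYP-D3(BJ)/def2-SVP in the gas phase for the hydrogen member, 13.0 kcal/mol, is higher than that for the ethyl member, 10.3 kcal/mol.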